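Bonds to make and break, reading `Clc1ccc([C:6]#[N+:8][S-:5])cc1.C1CC1[C:7]#[CH:1]>>Clc1ccc(-[c:6]2[n:8][s:5][cH:1][c:7]2C2CC2)cc1`: C6-C7 and S5-C1 form, and none breaks.

The step drawn here, read from left to right, is a 1,3-dipolar cycloaddition of a nitrile sulfide to an alkyne.

On the reactant side stand two separate molecules. In the nitrile sulfide, C6 is triple-bonded to N8, the formal plus charge sits on N8, and the formal minus charge sits on S5. C6 carries a phenyl ring with a chlorine para to the point of attachment. The alkyne partner is cyclopropylacetylene: C7 carries the cyclopropyl group, and C1 is the terminal carbon with its hydrogen.

On the product side stands one neutral molecule with no formal charges drawn, built on a five-membered ring, an isothiazole. Its ring atoms run C6, N8, S5, C1, C7, and the closing link from C7 back to C6 is one of the two new bonds. C6-N8 and C7-C1, triple as drawn on the reactant side, remain as bonds inside the ring. The orientation as drawn pairs the cyclopropyl-bearing carbon with the aryl-bearing carbon, and the hydrogen-bearing carbon with the sulfur. The chlorophenyl and cyclopropyl groups end up on adjacent ring carbons, and the ring's single hydrogen stands on the carbon attached to sulfur.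

Both reaction energies are taken between the separate, relaxed molecules of the two sides, the reactant side's energy being taken off the product side's; the class is one in which two molecules become one; energies, geometries and harmonic frequencies alike come from B3LYP-D3(BJ)/def2-SVP, gas phase. This step's reaction energy: -78.3 kcal/mol in electronic energy, -74.1 kcal/mol with zero-point energy; the correction is +4.2 kcal/mol. Zero-point energy is what vibrations hold even at absolute zero; one molecule made from two has more vibrations than the two had together. Leaving the class aside and counting all 22,029 computed steps in which two molecules become one, none larger than 28 non-hydrogen atoms, around a median of +4.5 kcal/mol, four in five of the corrections lie from +3.4 kcal/mol to +5.6 kcal/mol; for a similar step of a class not counted here: add 4.5 kcal/mol to its electronic reaction energy; margin 1.1 kcal/mol. That margin comes from the classes counted, most of them cycloadditions, and holds less often outside them. For the 396 steps counted in this class alone the correction has a median of +4.1 kcal/mol and spans +3.6 kcal/mol to +4.8 kcal/mol in four cases of five; this step lies inside that range. For a further step of the class: add 4.1 kcal/mol to its electronic reaction energy to obtain the one with zero-point energy; margin 0.7 kcal/mol, that range's farthest reach from its median; a margin here is on the correction alone, not on the reaction energy's own accuracy. For this step the count of molecules alone leads to -73.8 kcal/mol, the calculation to -74.1 kcal/mol: a gap of 0.3 kcal/mol, inside the count's margin of 1.1 kcal/mol. By the class's rule the estimate is -78.3 kcal/mol plus 4.1 kcal/mol, or -74.2 kcal/mol: a gap of 0.1 kcal/mol to the computed -74.1 kcal/mol, inside that rule's margin of 0.7 kcal/mol; the nearer estimate is the class's.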